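Look at what sits on the reacting atoms in `[CH:5]#[N+:4][S-:6].FC(F)(F)[N:2]=[CH2:7]>>FC(F)(F)[N:2]1[S:6][N:4]=[CH:5][CH2:7]1`. On the left, C5 carries one hydrogen and a triple bond to N4. N4 bears the positive formal charge, and S6, bonded to N4, bears the negative one. In the partner, N2 carries the trifluoromethyl group and a double bond to C7, a methylene end.

Which bonds have to change? C5-C7 forms and S6-N2 forms. These two new bonds close a five-membered ring of N2, S6, N4, C5 and C7. C7-N2 drops to a single bond, and C5-N4, drawn triple on the left, is drawn double in the ring. The trifluoromethyl group stays on N2. As drawn, from left to right, this step is a 1,3-dipolar cycloaddition of a nitrile sulfide to an imine. This way round is computed here as a rival to the other one; whether partners of these two kinds take it in an experiment is not said here.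

How high is the barrier to this ring closure, and how much does the number differ from level to level? The saddle point and the minima on both sides were optimised at B3LYP-D3(BJ)/def2-SVP, and each other level is a single point on those structures. What follows is electronic energy at B3LYP-D3(BJ)/def2-SVP in the gas phase wherever nothing else is named, with each barrier counted from the separated molecules.

What, then, does the geometry's own level say? The calculation gives the step a 5.9 kcal/mol barrier in electronic energy above the separated molecules at B3LYP-D3(BJ)/def2-SVP in the gas phase. The first single point brings a 5.0 kcal/mol barrier in electronic energy above the separated molecules at PBE0-D3(BJ)/def2-SVP//B3LYP-D3(BJ)/def2-SVP in the gas phase. The second single point brings an 11.1 kcal/mol barrier in electronic energy above the separated molecules at ωB97M-V/def2-TZVP//B3LYP-D3(BJ)/def2-SVP in the gas phase.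

What lies between the two sides of the step? The step comes out with a -33.9 kcal/mol reaction energy in electronic energy between the separate, relaxed molecules of the two sides at B3LYP-D3(BJ)/def2-SVP in the gas phase. The first single point has a -42.6 kcal/mol reaction energy in electronic energy between the separate, relaxed molecules of the two sides at PBE0-D3(BJ)/def2-SVP//B3LYP-D3(BJ)/def2-SVP in the gas phase. The second has a -42.0 kcal/mol reaction energy in electronic energy between the separate, relaxed molecules of the two sides at ωB97M-V/def2-TZVP//B3LYP-D3(BJ)/def2-SVP in the gas phase.

How large is the shift of each barrier against the level of the geometry? Take the single points in the same order. In electronic energy in the gas phase, the change from B3LYP-D3(BJ)/def2-SVP to PBE0-D3(BJ)/def2-SVP//B3LYP-D3(BJ)/def2-SVP moves the barrier, counted from the separated molecules, by 0.9 kcal/mol, which counts as about the same. And the second of them? In electronic energy in the gas phase, the change from B3LYP-D3(BJ)/def2-SVP to ωB97M-V/def2-TZVP//B3LYP-D3(BJ)/def2-SVP raises the barrier, counted from the separated molecules, by 5.2 kcal/mol.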